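A: On seeing `CC(C)[c:12]1[cH:5][cH:7][cH:6][c:9]([O:4][CH2:8][CH:10]=[CH2:11])[cH:1]1>>CC(C)[C:12]1=[CH:1][C:9](=[O:4])[C@@H:6]([CH2:11][CH:10]=[CH2:8])[CH:7]=[CH:5]1`, the forecaster thought of the six atoms O4, C8, C10, C11, C6 and C9 rearranging in concert.

The step drawn here, read from left to right, is a Claisen-type [3,3]-sigmatropic rearrangement of an allyl vinyl or allyl aryl ether, sulfide or amine.

B: What must change, going by the drawing?

A: C6-C11 forms and O4-C8 breaks. C9 ends as a carbonyl carbon, and C6 carries the allyl group as a new stereocentre. The isopropyl group stays on C12, across the six-membered ring from C6.

B: What did that suggest for the climb?

A: The forecaster reasoned that the aromatic ring must be given up on the way to the ring with its carbonyl at C9. It expected that loss to make this step markedly harder than an aliphatic version.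

B: And the isopropyl group?

A: The forecaster argued that the isopropyl group should help the bond-forming end at C6 a little and lower the barrier marginally. It guessed a definite figure for the barrier from there.

B: What look of the saddle point did it picture?

A: The forecaster pictured O4-C8 stretched but still partly bonded and C6-C11 still long. It guessed a definite distance for each of them. It judged the overall position central since bond breaking should be advanced while bond making should be only partway.

B: What does the calculation have at that saddle point?

A: It has a single imaginary frequency of 389i cm-1. The six atoms of the ring in which the bonds form and break lie roughly as in the chair form of cyclohexane.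

B: Take the bond being made.

A: The optimised structure has C6-C11 measuring 2.21 Å at the transition state, beside C6-C11 measuring 1.56 Å at the product end of the path. As for this distance, the blind forecast of 2.22 Å for C6-C11 at the transition state was 0.01 Å too long, which counts as a hit.

B: And the bond being broken?

A: Here the structure shows O4-C8 measuring 2.11 Å, beside O4-C8 measuring 1.42 Å at the reactant end of the path. The blind forecast of 1.97 Å for O4-C8 at the transition state was 0.14 Å too short, which counts as a hit.

B: What comes beside the lengths?

A: By bond order is meant the Wiberg bond order in the IAO basis, by charge the IAO charge, at B3LYP-D3(BJ)/def2-SVP. The saddle point has a bond order of 0.37 for C6-C11 at the transition state and a bond order of 0.30 for O4-C8.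

B: How far along does that put each of them?

A: C6-C11 stands at 39% of its change in bond order, and O4-C8 stands at 69% of its change in bond order. The two forming and breaking bonds have made 54% of their change in bond order on average. The blind forecast that the transition state would be central holds: this is a central transition state.

B: What of the other bonds in the drawing?

A: As drawn, C9-O4 and C8-C10 each rise to a double bond, and C10-C11 drops to a single bond. At the saddle point the calculation has a bond order of 1.44 for C9-O4 at the transition state, a bond order of 1.51 for C8-C10 and a bond order of 1.43 for C10-C11. In the carbon ring, C7-C5 and C12-C1 are the two drawn double in the product. Those two stand at a bond order of 1.59 for C7-C5 at the transition state and a bond order of 1.57 for C12-C1.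

B: Do the atoms at the breaking bond carry charge?

A: For O4 the path has -0.33 e on O4 at the reactant end of the path and -0.45 e on O4 at the transition state. For C8 it has -0.04 e on C8 at the reactant end of the path and -0.15 e on C8 at the transition state.

B: Now the energies. How are they counted?

A: The setting, unless another is named: electronic energy, ωB97M-V/def2-TZVP//B3LYP-D3(BJ)/def2-SVP, the gas phase, with a barrier measured from the reactant at its lowest located minimum. The step as a whole carries a reaction energy of 7.6 kcal/mol in electronic energy between the reactant and the product, each at its lowest located minimum at ωB97M-V/def2-TZVP//B3LYP-D3(BJ)/def2-SVP in the gas phase.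

B: Does a continuum medium move the barrier?

A: Going from the gas phase to a conductor-like polarizable continuum model of toluene at B3LYP-D3(BJ)/def2-SVP, in electronic energy, moves the barrier, counted from the reactant at its lowest located minimum, by 0.9 kcal/mol: the two values count as about the same. Going from the gas phase to a conductor-like polarizable continuum model of acetonitrile at B3LYP-D3(BJ)/def2-SVP, in electronic energy, lowers the barrier, counted from the reactant at its lowest located minimum, by 1.7 kcal/mol.

B: And the height itself, across the functionals?

A: The barrier in electronic energy above the reactant at its lowest located minimum in the gas phase, always with the saddle point and the minima on both sides as optimised at B3LYP-D3(BJ)/def2-SVP, comes to 34.5 kcal/mol at B3LYP-D3(BJ)/def2-SVP, 41.7 kcal/mol at M06-2X/6-31G(d), 35.7 kcal/mol at PBE0-D3(BJ)/def2-TZVP, 38.8 kcal/mol at ωB97X-D/6-311+G(d,p) and 40.2 kcal/mol at ωB97M-V/def2-TZVP. The blind forecast of 32.5 kcal/mol for the barrier in electronic energy above the reactant at its lowest located minimum at ωB97M-V/def2-TZVP//B3LYP-D3(BJ)/def2-SVP in the gas phase was 7.7 kcal/mol too low.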